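`c1coc([C:4]2=[CH:8][CH:6]=[CH:7][C@H:2]2[SiH3:9])c1`

Si9-C4 has to be made and Si9-C2 has to be broken in the reaction `c1coc([C:4]2=[CH:8][CH:6]=[CH:7][C@H:2]2[SiH3:9])c1>>c1coc([C@@:4]2([SiH3:9])[CH:2]=[CH:7][CH:6]=[CH:8]2)c1`. As drawn, from left to right, this step is a [1,5]-sigmatropic shift of a silyl group around a cyclopentadiene ring. The reactant holds a cyclopentadiene ring of five carbon atoms, which read C2, C4, C8, C6 and C7 in order around the ring. C2 is the one saturated ring carbon: it bears the silyl group, attached through its silicon atom Si9, and one hydrogen. Its ring neighbours are C4 and C7. C4 bears no hydrogen; its substituent is a furan ring, joined through the furan carbon next to the oxygen. C8, C6 and C7 each bear one hydrogen. The two double bonds of the reactant are C4-C8 and C6-C7, and the single bond C8-C6 links them. The silicon atom leaves C2 for the neighbouring ring carbon C4, the carbon that carries the furan ring. The three hydrogens on Si9 stay in place, and no bond of the furan ring is among those that change. In the five-membered carbon ring, C4-C8 drops to a single bond and C6-C7 drops to a single bond, while C2-C7 rises to a double bond and C8-C6 rises to a double bond. In the product, C4 is the saturated ring carbon and bears both the silyl group and the furan ring, and C2 keeps its hydrogen as a member of a ring double bond. Barriers from the reactant at its lowest located minimum, in electronic energy, in the gas phase, on geometries optimised at B3LYP-D3(BJ)/def2-SVP. -0.4 kcal/mol: by so much this step's barrier moves from B3LYP/def2-SVP, 18.6 kcal/mol, to B3LYP-D3(BJ)/def2-SVP, 18.2 kcal/mol. Among the 212 steps of its class computed alike the median move is -0.4 kcal/mol; between -1.1 kcal/mol and +0.4 kcal/mol lie eight of ten: this step lies inside that span. Between B3LYP/def2-SVP and B3LYP-D3(BJ)/def2-SVP the class's median move is small, -0.4 kcal/mol: on a next step of this class computed alike it is the allowance that counts: 0.8 kcal/mol around the barrier at B3LYP/def2-SVP with the median added, as in eight of ten or more of these steps. For this step the sum is 18.2 kcal/mol and the barrier at B3LYP-D3(BJ)/def2-SVP 18.2 kcal/mol: 0.0 kcal/mol apart, within the allowance.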